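The bonds to settle are all in the drawing: `C/[CH:1]=[CH:7]/[CH:2]=[CH:6]/C.N#C[C:3]#[C:4]C#N>>C[C@H:1]1[CH:7]=[CH:2][C@@H:6](C)[C:4](C#N)=[C:3]1C#N`. Two bonds form, C1-C3 and C6-C4, and they tie the two ends of the diene to the two inner carbons of the alkyne. As drawn, from left to right, this step is a Diels-Alder reaction with an alkyne as the dienophile. C1-C7 drops to a single bond, and so does C2-C6. C7-C2 rises to a double bond. C3-C4 drops to a double bond. The product carries a ring of six carbons, with a methyl group on C1 and on C6 and a cyano group on C3 and on C4.

The saddle point and the minima on both sides were optimised at B3LYP-D3(BJ)/def2-SVP, and at the saddle point the reacting atoms form a ring of six atoms. For anyone planning this reaction, a barrier is a number with a level attached. How high is it at the level of the geometry? How far from that number do the other levels land, each as a single point on those geometries? Here the level is B3LYP-D3(BJ)/def2-SVP in the gas phase, energies are told in electronic energy and a barrier is measured from the separated molecules, save where something else is named.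

The shifts come ahead of the barriers. Take the neighbouring name on the same basis set to begin with: with B3LYP-D3(BJ)/def2-SVP as the reference, B3LYP/def2-SVP//B3LYP-D3(BJ)/def2-SVP gives a barrier, counted from the separated molecules, that is 10.7 kcal/mol higher, in electronic energy in the gas phase. Change the basis set on that name, and with B3LYP-D3(BJ)/def2-SVP as the reference, B3LYP/6-31G(d)//B3LYP-D3(BJ)/def2-SVP gives a barrier, counted from the separated molecules, that is 9.3 kcal/mol higher, in electronic energy in the gas phase (this shift includes the effect of dropping the dispersion correction). The third name differs from the geometry's level in its basis set alone, and with B3LYP-D3(BJ)/def2-SVP as the reference, B3LYP-D3(BJ)/6-31G(d)//B3LYP-D3(BJ)/def2-SVP gives a barrier, counted from the separated molecules, that is 1.4 kcal/mol lower, in electronic energy in the gas phase. Now a different functional on the geometry's basis set: with B3LYP-D3(BJ)/def2-SVP as the reference, ωB97X-D/def2-SVP//B3LYP-D3(BJ)/def2-SVP gives a barrier, counted from the separated molecules, that is 4.1 kcal/mol higher, in electronic energy in the gas phase. Put that functional on the remaining basis set, and with B3LYP-D3(BJ)/def2-SVP as the reference, ωB97X-D/def2-TZVP//B3LYP-D3(BJ)/def2-SVP gives a barrier, counted from the separated molecules, that is 6.3 kcal/mol higher, in electronic energy in the gas phase.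

Now the barriers themselves, in the same order. The geometry's own level has a barrier of 7.9 kcal/mol at B3LYP-D3(BJ)/def2-SVP in the gas phase, in electronic energy, above the separated molecules. Next in line stands a barrier of 18.6 kcal/mol at B3LYP/def2-SVP//B3LYP-D3(BJ)/def2-SVP in the gas phase, in electronic energy, above the separated molecules. Then comes a barrier of 17.2 kcal/mol at B3LYP/6-31G(d)//B3LYP-D3(BJ)/def2-SVP in the gas phase, in electronic energy, above the separated molecules. The third name carries a barrier of 6.5 kcal/mol at B3LYP-D3(BJ)/6-31G(d)//B3LYP-D3(BJ)/def2-SVP in the gas phase, in electronic energy, above the separated molecules. The other functional opens with a barrier of 12.0 kcal/mol at ωB97X-D/def2-SVP//B3LYP-D3(BJ)/def2-SVP in the gas phase, in electronic energy, above the separated molecules. The series closes on a barrier of 14.2 kcal/mol at ωB97X-D/def2-TZVP//B3LYP-D3(BJ)/def2-SVP in the gas phase, in electronic energy, above the separated molecules.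

What does the whole step come to, from the two starting molecules to the ring? The geometry's own level has a -63.4 kcal/mol reaction energy at B3LYP-D3(BJ)/def2-SVP in the gas phase, in electronic energy, between the separate, relaxed molecules of the two sides. Next in line stands a -52.7 kcal/mol reaction energy at B3LYP/def2-SVP//B3LYP-D3(BJ)/def2-SVP in the gas phase, in electronic energy, between the separate, relaxed molecules of the two sides. Then comes a -53.9 kcal/mol reaction energy at B3LYP/6-31G(d)//B3LYP-D3(BJ)/def2-SVP in the gas phase, in electronic energy, between the separate, relaxed molecules of the two sides. The third name carries a -64.6 kcal/mol reaction energy at B3LYP-D3(BJ)/6-31G(d)//B3LYP-D3(BJ)/def2-SVP in the gas phase, in electronic energy, between the separate, relaxed molecules of the two sides. The other functional opens with a -72.6 kcal/mol reaction energy at ωB97X-D/def2-SVP//B3LYP-D3(BJ)/def2-SVP in the gas phase, in electronic energy, between the separate, relaxed molecules of the two sides. The series closes on a -67.3 kcal/mol reaction energy at ωB97X-D/def2-TZVP//B3LYP-D3(BJ)/def2-SVP in the gas phase, in electronic energy, between the separate, relaxed molecules of the two sides.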